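Which bonds have to be made and broken in `N#Cc1ccc([C@H:4]2[CH:3]=[CH:7][S:9]2)cc1>>N#Cc1ccc(/[CH:4]=[CH:3]/[CH:7]=[S:9])cc1`?

S9-C4 has to break, and it is the one bond drawn as lost; nothing forms between atoms that were apart. The step drawn here, read from left to right, is a four-electron ring opening of a 2H-thiete. The reactant is a four-membered ring of three carbons and one sulfur atom. S9 is bonded to C4 and to C7, and C3 and C7 are joined by the ring's double bond. C4 is the saturated ring carbon. It bears one hydrogen and a benzene ring, and the cyano group stands para to C4 on that benzene ring. The drawing gives C4 one definite configuration. C3 and C7 each bear one hydrogen, and S9 bears nothing beyond its two ring bonds. When S9-C4 breaks, the ring opens to a chain. C3-C4 rises to a double bond, drawn trans. C7-C3 drops to a single bond. S9-C7 rises to a double bond, which leaves S9 as a terminal sulfur bearing no other atom and C7 as a thioaldehyde carbon with its hydrogen. C4 is no longer a stereocentre.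

The two barriers told here count from the reactant at its lowest located minimum; in this class one molecule passes through the saddle point; all at B3LYP-D3(BJ)/def2-SVP, geometries and harmonic frequencies too, as an ideal gas at 298.15 K and 1 atm. The Gibbs free energy of activation is the electronic barrier plus the changes in zero-point energy and thermal enthalpy, plus the entropy term, which is minus the temperature times the change in entropy. On this step a correction of -0.7 kcal/mol links the electronic barrier, 15.8 kcal/mol, to the barrier in free energy, 15.1 kcal/mol. -1.2 kcal/mol is the median correction over 106 of the class's steps, and -1.9 kcal/mol to -0.5 kcal/mol holds four in five of them; the step told here lies inside that range. On a further step of the class take 1.2 kcal/mol off the electronic barrier and keep a margin of 0.7 kcal/mol: that held in at least four of five counted steps. Tried on this step: 15.8 kcal/mol with 1.2 kcal/mol taken off comes to 14.6 kcal/mol; the calculation gives 15.1 kcal/mol: 0.5 kcal/mol off, inside the margin. B3LYP-D3(BJ)/def2-SVP puts this step's electronic barrier too low: on the same geometries ωB97M-V/def2-TZVP gives 23.6 kcal/mol.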